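At the reactant end of the path two separate molecules stand side by side, with every bond as drawn. One is `C/N=N/N`, written with labels as `C/[N:8]=[N:3]/[NH2:6]`: a chain of three nitrogen atoms in which a methyl group sits on N8, N8 is doubly bonded to N3, and N3 carries the amino nitrogen N6 with its hydrogen H6. The other is `C=COC`, with labels `CO[CH:1]=[CH2:2]`: a carbon-carbon double bond whose inner carbon C1 bears the methoxy group and whose outer carbon C2 is a methylene end.

The product is `CO[C@@H:1](/[N+:3](=[N:8]\C)[NH-:6])[CH3:2]`. Reading it against the reactants gives the list of events. C1-N3 forms, which joins the two molecules at the middle nitrogen. C2-H6 forms, turning the methylene end into a methyl group. N6-H6 breaks, which leaves N6 with a formal negative charge beside the formal positive charge on N3. C1-C2 drops to a single bond. The reacting atoms C1, C2, H6, N6 and N3 close a ring of five atoms at the transition state.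

The drawing leaves several things open. Where on the path does the transition state lie? Does the hydrogen leave N6 as it arrives at C2, or is there an interval between the two events? How high is the barrier? These are the questions to carry along the path.

Two conventions are needed at this point. On energies, energies are given in electronic energy at B3LYP-D3(BJ)/def2-SVP in the gas phase, unless something else is named, and a barrier is counted from the complex of the two partners. On bonding, the bond orders are of Wiberg's kind, in the IAO basis.

The place to look on the way up is the hydrogen H6 between its two partners, alongside the gap between C1 and N3. The calculation gives a point on the climb: at 24% of the stretch of the path in which the bonds change the electronic energy at B3LYP-D3(BJ)/def2-SVP in the gas phase is 29.0 kcal/mol above the complex of the two partners, with C1-N3 at 2.21 Å (bond order 0.20), C2-H6 at 1.55 Å (0.25), N6-H6 at 1.16 Å (0.64).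

The location of the top is the next matter. According to the calculation, the transition state comes at 31% of the stretch of the path in which the bonds change. Its height comes out as a 33.8 kcal/mol barrier in electronic energy above the complex of the two partners at B3LYP-D3(BJ)/def2-SVP in the gas phase. A single-point evaluation on the same geometry gives a 41.9 kcal/mol barrier in electronic energy above the complex of the two partners at ωB97M-V/def2-TZVP//B3LYP-D3(BJ)/def2-SVP in the gas phase.

Beyond the top, attention turns to what remains of the old bond to hydrogen and to the distance that still separates the carbon from the middle nitrogen. The calculation gives a point on the product side: at 74% of the stretch of the path in which the bonds change the electronic energy at B3LYP-D3(BJ)/def2-SVP in the gas phase is 20.9 kcal/mol above the complex of the two partners, with C1-N3 at 1.84 Å (bond order 0.64), C2-H6 at 1.10 Å (0.88), N6-H6 at 1.94 Å (0.06).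

What remains is the question about the transfer of the hydrogen itself, that is, how the loss at nitrogen relates to the gain at carbon. The calculation shows that along the path N6-H6 and C2-H6 change together.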